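`N/[C:3]([C:8](=O)O)=[CH:4]/[O:7]O`

Which bonds have to be made and broken among C3, C4, O7 and C8 in `N/[C:3]([C:8](=O)O)=[CH:4]/[O:7]O>>O=[C:8](O)[O:7]O.N[C:3]#[CH:4]`?

The steps of one class all share one pattern of changing bonds between the same elements; in this step a carbon-oxygen bond forms, a carbon-carbon bond breaks, a carbon-oxygen bond breaks and a carbon-carbon double bond becomes a triple bond; the members are steps that start from one molecule, taken from a public data set and computed anew. For the class it counts which bonds change and which of them share an atom, nothing else in the molecule; no member has more than 10 non-hydrogen atoms.

What does the starting molecule hold at these atoms? It is an open chain built on a double bond between C3 and C4. C3 bears an amino group and the carboxyl carbon C8, which carries a carbonyl oxygen and a hydroxy group. C4 bears one hydrogen and O7, the inner oxygen of a hydroperoxy group. As drawn, the amino group and the hydroperoxy group lie trans across the double bond, which places C8 and O7 on the same side of it.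

Which labelled atoms do the changes join and part? C8-O7 forms, between the carboxyl carbon and the oxygen on C4. C8-C3 breaks, C4-O7 breaks, and C3-C4 rises to a triple bond. At the saddle point the reacting atoms C3, C4, O7 and C8 form a ring of four atoms.

What stands at the product end? There are two molecules. In one, C8 bears its carbonyl oxygen, its hydroxy group and, through O7, the hydroperoxy group. The other is aminoacetylene, with the amino group on C3 and the hydrogen on C4 at the ends of the new triple bond.

In this class one molecule passes through the saddle point; its barriers here are measured from the minimum at the reactant end of the path, at B3LYP-D3(BJ)/def2-SVP, on that level's own geometries and harmonic frequencies, the gas ideal at 1 atm, 298.15 K. Three terms lead from the electronic barrier to the free energy of activation: zero-point energy, thermal enthalpy, and minus the temperature times the entropy, each as a change. For this step the calculation gives 82.3 kcal/mol in electronic energy and 80.0 kcal/mol in free energy: its correction is -2.3 kcal/mol. Four in five of 78 counted steps of the class show a correction from -4.5 kcal/mol to -2.0 kcal/mol, median -3.0 kcal/mol; this step's correction lies inside that range. The rule to carry over: electronic barrier less 3.0 kcal/mol gives the barrier in free energy, within 1.5 kcal/mol for at least four in five counted steps. Here: 79.3 kcal/mol with the median correction, 80.0 kcal/mol by the calculation: 0.7 kcal/mol apart, inside the margin.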